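`C/[N:9]=[N+:2](\C)[N-:7]C(=O)C(F)(F)F.C[C:5]#[C:8]CC#N>>C[N:9]1[N:2](C)[N:7](C(=O)C(F)(F)F)[C:5](C)=[C:8]1CC#N`

`CC(=O)[N-:7]/[N+:2](C)=[N:9]/C.C[C:5]#[C:8]CC#N>>CC(=O)[N:7]1[N:2](C)[N:9](C)[C:8](CC#N)=[C:5]1C`

As drawn, from left to right, either reaction is a 1,3-dipolar cycloaddition of an azimine to an alkyne.

Both reactions share the same alkyne and the same chain of three nitrogen atoms with its two methyl groups. The alkyne carries a methyl group on C5 and a cyanomethyl group on C8. The azimine is an open chain running N9, N2, N7: N9 bears a methyl group and is drawn with a double bond to N2; N2 bears the second methyl group and a formal positive charge; N7 bears the formal negative charge and an acyl group. In the trifluoroacetyl member and the acetyl member alike, the two ends of the chain add across the alkyne: N9-C8 forms and N7-C5 forms, two new bonds, and no bond breaks as drawn. In the same step N9-N2 drops to a single bond, and C8-C5 goes from a triple to a double bond. The one group that differs sits on N7, an atom that gains a bond. The trifluoroacetyl member has a trifluoroacetyl group there, its carbonyl carbon joined to N7 and to a trifluoromethyl group; the acetyl member has an acetyl group, its carbonyl carbon joined to N7 and to a methyl group. Each product is a neutral ring of five atoms, N9, N2, N7, C5 and C8, with a double bond between C5 and C8, methyl groups on N9, N2 and C5, the cyanomethyl group on C8, and the member's own acyl group on N7.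

No lower barrier is named where the two lie within 1.0 kcal/mol; both members' barriers are counted from the separated molecules; the energies at both levels rest on the geometries optimised at B3LYP-D3(BJ)/def2-SVP; every barrier below is an electronic energy in the gas phase. At B3LYP-D3(BJ)/def2-SVP the calculation gives 4.6 kcal/mol for the trifluoroacetyl member and 3.8 kcal/mol for the acetyl member, a gap of 0.8 kcal/mol: too close to call. For the trifluoroacetyl member the barrier at ωB97M-V/def2-TZVP is 11.5 kcal/mol, for the acetyl member it is 10.2 kcal/mol; the acetyl member's is the lower by 1.3 kcal/mol. Set against B3LYP-D3(BJ)/def2-SVP, ωB97M-V/def2-TZVP moves the trifluoroacetyl member's barrier by +6.9 kcal/mol and the acetyl member's by +6.4 kcal/mol; taken as the acetyl member's barrier less the trifluoroacetyl member's, the gap is -0.8 kcal/mol at B3LYP-D3(BJ)/def2-SVP and -1.3 kcal/mol at ωB97M-V/def2-TZVP, a move of 0.5 kcal/mol. Among 354 counted pairs that 297 reactions of the class form, by size, the median move is 6.0 kcal/mol for a barrier and 0.5 kcal/mol for a gap, and eight gaps of ten move by 1.6 kcal/mol or less; taken over the 213 pairs whose gap is called at B3LYP-D3(BJ)/def2-SVP: the same order at ωB97M-V/def2-TZVP in 187, the other order in 1, too close to call in 25; this pair is among those counted. As for a further pair of this class, carry the gap over from B3LYP-D3(BJ)/def2-SVP to ωB97M-V/def2-TZVP unchanged and allow 1.6 kcal/mol, which covers eight cases of ten; against a gap's 0.5 kcal/mol, a barrier's own median move is 6.0 kcal/mol: twice as much or more; these numbers leave aside how near either level comes to the truth. The gap of this pair moves by 0.5 kcal/mol, which lies within the 1.6 kcal/mol that covers eight cases of ten; too close to call at B3LYP-D3(BJ)/def2-SVP, the pair's order is called at ωB97M-V/def2-TZVP: the acetyl member has the lower barrier.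

How often such an estimate holds was counted on some computed cases of the class; for further cases it may hold less often.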